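In `COC(=O)c1ccc(-c2ccc[c:7]([N+:8]#[C-:1])c2)cc1>>COC(=O)c1ccc(-c2ccc[c:7]([C:1]#[N:8])c2)cc1`, one bond has to be made and one broken: C7-C1 forms and C7-N8 breaks. The step drawn here, read from left to right, is a rearrangement of an isocyanide to a nitrile. The reactant is a methyl ester of a biphenyl carboxylic acid. Two six-membered benzene rings are joined by a single carbon-carbon bond. One ring carries the ester group para to that bond; the carbonyl carbon of the ester stands directly on the ring, and its single-bonded oxygen bears the methyl group. The other ring carries the reacting unit at C7, meta to the bond between the rings. Each ring has four carbons bearing hydrogen and two bearing substituents. C7 is a ring carbon with three neighbours: two ring carbons, each of which bears a hydrogen, and N8. N8 has two neighbours, C7 and C1, and as drawn it carries a formal positive charge. C1 is the terminal atom of the unit: its one neighbour is N8, joined to it by a triple bond, it bears no hydrogen, and as drawn it carries a formal negative charge. The reacting atoms are a chain of three, C7, N8 and C1, with nitrogen in the middle. The triple bond between C1 and N8 is drawn on both sides of the arrow. The ester group, the bond between the rings and all ring bonds also stand unaltered in both drawings. Reactant and product are isomers. In the product, neither C1 nor N8 carries a formal charge; C7 bears C1, C1 bears N8 through the triple bond, and N8 is the terminal atom of a cyano group meta to the bond between the rings. Counted from the reactant at its lowest located minimum; in this class one molecule passes through the saddle point; all at B3LYP-D3(BJ)/def2-SVP, geometries and harmonic frequencies too, as an ideal gas at 298.15 K and 1 atm. From electronic to Gibbs free energy a barrier adds three changes: zero-point energy, thermal enthalpy, and entropy times minus the temperature. This reaction's barrier: 42.2 kcal/mol in electronic energy, 40.8 kcal/mol in free energy; the correction is -1.4 kcal/mol. 192 reactions of the class are counted: their median correction is -1.5 kcal/mol, and four of five run from -1.9 kcal/mol to -1.3 kcal/mol; here it lies inside that range. For a further reaction of the class: its electronic barrier less 1.5 kcal/mol, margin 0.4 kcal/mol: enough in at least four of five counted reactions. Here: 40.7 kcal/mol with the median correction, 40.8 kcal/mol by the calculation: 0.1 kcal/mol apart, inside the margin.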